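Read the bonds to be made and broken straight off `CCC[C:8](=[O:1])[CH:4]=[C:10]=[O:9].[CH:3]#[CH:2]>>CCC[c:8]1[o:1][cH:3][cH:2][c:10](=[O:9])[cH:4]1`: O1-C3 and C10-C2 are the two that form, and no bond breaks. As drawn, from left to right, this step is a [4+2] cycloaddition of an alpha-oxoketene with an alkyne to a 4H-pyran-4-one.

What are you looking at on the left? Take `CCC[C:8](=[O:1])[CH:4]=[C:10]=[O:9]` and start at C8. This carbon carries a propyl group and a double bond to O1, so you have a ketone carbonyl there. C8 is joined by a single bond to C4, and C4 bears one hydrogen. From C4 a double bond runs to C10, and C10 has a double bond to O9: that is the ketene end of the molecule. So four atoms in a row take part in the ring closure: O1, C8, C4 and C10.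

And the partner? In `[CH:3]#[CH:2]` you have ethyne, with C3 and C2 joined by a triple bond and one hydrogen on each carbon. Nothing else sits on either atom.

Which end goes to which? O1 takes C3, and C10 takes C2. Now follow the drawn bonds along the chain. C8-C4 rises to a double bond. O1-C8 drops to a single bond, and so does C4-C10. In the partner, C3-C2 drops to a double bond.

What is new in `CCC[c:8]1[cH:4][c:10](=[O:9])[cH:2][cH:3][o:1]1`? It has a six-membered ring of O1 and five carbons, closed by O1-C3 and C10-C2. The propyl group is on C8, O9 is the carbonyl oxygen on C10, and C4, C3 and C2 each bear one hydrogen.

Both barriers count from the separated molecules, at B3LYP-D3(BJ)/def2-SVP in the gas phase, with geometries and harmonic frequencies of that level; in this class two molecules meet at the saddle point. Vibrations keep half a quantum each even at absolute zero: the zero-point energy; its change on the way to the saddle point goes into the barrier. In electronic energy 14.3 kcal/mol, with zero-point energy 15.9 kcal/mol: this reaction's correction comes to +1.6 kcal/mol. In the 239 reactions counted for this class the median correction is +1.0 kcal/mol, four in five from +0.7 kcal/mol to +1.3 kcal/mol. A margin of 0.3 kcal/mol around the electronic barrier plus 1.0 kcal/mol took in at least four in five of these reactions: keep it for a further reaction. Here: 15.3 kcal/mol by the sum, 15.9 kcal/mol by the calculation: 0.6 kcal/mol apart, outside the margin. With the geometries unchanged, a better level, ωB97M-V/def2-TZVP, gives this step an electronic barrier of 22.2 kcal/mol.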